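How high is the barrier to turning the carbonyl group of this molecule about its bond to the piperazine ring? The structure is `Cc1ccc(Cn2cc(CSC(=S)N3C[CH2:3][N:4]([C:1](=[O:2])[N:5](C)[CH2:7]C)[CH2:6]C3)nn2)cc1`. The moving part is the bond C1-N4. C1 carries O2 and is bonded to N5 as well as N4, and N5 bears a methyl group and an ethyl group, the latter joined through C7. The ring carbons C3 and C6 both sit on N4, while the far ring nitrogen carries a dithiocarbamate whose sulfur leads through a methylene group to a triazole and on to a tolyl group. What happens here is a rotation about the bond from carbon to nitrogen in a urea. The whole of the motion lies at the urea end of the drawing. Structures and energies come from a neural network potential named OrbMol v2.

The forecaster began from the fully substituted urea, in which C1 shares its carbonyl between N4 and N5, and reasoned that this competition left each carbon-nitrogen bond with less double-bond character than in an amide. Crowding entered next: a flat arrangement pressed the ring methylene opposite the oxygen against the methyl or ethyl on N5, and the forecaster took the starting form to be already twisted about both bonds, which cost conjugation and raised its energy. At the saddle point the forecaster pictured N4 as pyramidal, its lone pair lying across the carbonyl pi system, while C1 conjugated almost fully with N5 and won back part of the lost resonance. The ring, standing almost perpendicular to the urea plane, was thought to shed its strain there as well. The dithiocarbamate on the far ring nitrogen was judged too remote to alter the donation of N4, and the triazole and tolyl parts were treated as spectators. The two ends were taken as almost equivalent, parted only by the distant asymmetry of the ring and the exchange of C3 and C6. From all this the forecaster settled on a barrier far below that of a simple amide, with the axis stretching at the saddle point towards a single bond.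

The energies come first. Gas-phase electronic energy is meant, counted from the starting form, if nothing else is said. The calculation returns a 5.1 kcal/mol barrier in electronic energy, and beside it a barrier of 4.8 kcal/mol in free energy at 298 K, low modes after Grimme. The path started from a single starting conformer. On the barrier in electronic energy the forecaster gave 9.0 kcal/mol, which is 3.9 kcal/mol too high. The two ends of the path come next. The end minus the start comes to 0.8 kcal/mol in electronic energy, and the two count as level. In free energy at 298 K, the end minus the start is 0.2 kcal/mol. The potential approximates ωB97M-V in def2-TZVPD. At the start C6 stands on the side of O2, and at the end C3 does. C6 and C3 are alike in the drawing, so any gap between the ends comes from the shape of the rest.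

The turning itself can be followed through the ring carbons. At the transition state the dihedral angle O2-C1-N4-C3 comes to 70°; it is about 140° at the start and about 15° at the end. The dihedral angle O2-C1-N4-C6 moves from about -15° through -55° at the saddle point to about -135°. At the saddle point C6 and C3 straddle the carbonyl plane and lean toward O2. The forecast named N4 and N5 as the atoms to watch, and the path can be read at each in turn. C1-N4 is 1.38 Å at the start, 1.44 Å in the transition structure and 1.39 Å at the end. The guess of 1.45 Å for the axis at the saddle point lay 0.01 Å too long. The total of the bond angles around N4 reads about 335° at the transition state, against 355° at the start and 352° at the end. C1-N5 is 1.35 Å in the transition state, against 1.39 Å at the start and 1.38 Å at the end. The group joined through N5-C1 turns as well. The tilt about N5-C1, counted from flat, reads about 5° at the transition state, against about 45° at the start and about 50° at the end. C1-O2 stays at 1.22 Å throughout. Just one of the two ways over the top was calculated.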